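`N#C[C:6]([CH:7]=[CH2:2])=[CH2:4].C[N:8]=[O:9]`

Look at the ring of atoms in which the bonds change, and walk round it with me: C2, C7, C6, C4, O9, N8, and back to C2. At the saddle point the reacting atoms form a ring of six, and the approach is endo. The diene is `N#C[C:6]([CH:7]=[CH2:2])=[CH2:4]`, with the cyano group on C6. Its partner is `C[N:8]=[O:9]`, with a methyl group on N8. Written out whole, the step is `N#C[C:6]([CH:7]=[CH2:2])=[CH2:4].C[N:8]=[O:9]>>C[N:8]1[CH2:2][CH:7]=[C:6](C#N)[CH2:4][O:9]1`.

What has to happen? Read it off the drawings. C2-N8 forms, and C4-O9 forms. C2-C7 drops to a single bond, and C6-C4 drops to a single bond. C7-C6 rises to a double bond. N8-O9 drops to a single bond. The product `C[N:8]1[CH2:2][CH:7]=[C:6](C#N)[CH2:4][O:9]1` keeps the cyano group on C6 and the methyl group on N8.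

Where do the geometries come from? The saddle point and the minima on both sides were optimised at B3LYP-D3(BJ)/def2-SVP in the gas phase. Every other level you are about to meet is a single point on those same structures.

Now you need an energy, and an energy needs a convention. Here it is: energies are given in electronic energy at B3LYP-D3(BJ)/def2-SVP in the gas phase, unless something else is named, and a barrier is counted from the separated molecules.

Two questions are open. How high is the barrier? And what does the choice of level do to that number? Take the second question before the other, and go through the levels by name.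

Start by changing only the basis set, keeping the dispersion term: in electronic energy in the gas phase, the change from B3LYP-D3(BJ)/def2-SVP to B3LYP-D3(BJ)/6-31G(d)//B3LYP-D3(BJ)/def2-SVP moves the barrier, counted from the separated molecules, by 0.1 kcal/mol, which counts as about the same.

What about that same basis set with the dispersion term taken off? There, in electronic energy in the gas phase, the change from B3LYP-D3(BJ)/def2-SVP to B3LYP/6-31G(d)//B3LYP-D3(BJ)/def2-SVP raises the barrier, counted from the separated molecules, by 6.0 kcal/mol.

Next, go back to the geometry's own method and put in the triple-zeta basis set: in electronic energy in the gas phase, the change from B3LYP-D3(BJ)/def2-SVP to B3LYP-D3(BJ)/def2-TZVP//B3LYP-D3(BJ)/def2-SVP raises the barrier, counted from the separated molecules, by 4.1 kcal/mol.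

Keep that basis set and exchange the functional: in electronic energy in the gas phase, the change from B3LYP-D3(BJ)/def2-SVP to PBE0-D3(BJ)/def2-TZVP//B3LYP-D3(BJ)/def2-SVP raises the barrier, counted from the separated molecules, by 2.5 kcal/mol.

One level is left, and it returns you to the geometry's own basis set: in electronic energy in the gas phase, the change from B3LYP-D3(BJ)/def2-SVP to ωB97X-D/def2-SVP//B3LYP-D3(BJ)/def2-SVP raises the barrier, counted from the separated molecules, by 4.9 kcal/mol.

You now have the five shifts. And the barriers themselves? Whenever you quote one of them, quote its level with it: on the geometries optimised at B3LYP-D3(BJ)/def2-SVP, the saddle point's and those of the minima on both sides, the barrier in electronic energy above the separated molecules in the gas phase comes to 4.0 kcal/mol at B3LYP-D3(BJ)/def2-SVP, 10.1 kcal/mol at B3LYP/6-31G(d), 4.1 kcal/mol at B3LYP-D3(BJ)/6-31G(d), 8.1 kcal/mol at B3LYP-D3(BJ)/def2-TZVP, 6.5 kcal/mol at PBE0-D3(BJ)/def2-TZVP and 8.9 kcal/mol at ωB97X-D/def2-SVP.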